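`CCO[C:4]1=[CH:8][CH:6]=[CH:2][C:7](C)(C)[S:3]1>>CCO[C:4](/[CH:8]=[CH:6]\[CH:2]=[C:7](C)C)=[S:3]`

`COC(=O)[C:4]1=[CH:8][CH:6]=[CH:2][C:7](C)(C)[S:3]1>>COC(=O)[C:4](/[CH:8]=[CH:6]\[CH:2]=[C:7](C)C)=[S:3]`

Taken from left to right as drawn, the one reaction is a six-electron ring opening of a 2H-thiopyran, in which the bond from sulfur to the saturated ring carbon breaks, to an open-chain thiocarbonyl compound with a cis middle double bond and so is the other.

Same skeleton in the ethoxy member and the methoxycarbonyl member: the left-hand side of each is a six-membered ring of S3, C4, C8, C6, C2 and C7, with double bonds drawn at C4-C8 and C2-C6 and two methyl groups on C7. The right-hand side of each is an open chain running from S3 through C4, C8, C6 and C2 to C7, and C7 keeps its two methyl groups at the chain end. Note the bond changes once, for both members. S3-C7 breaks, and the ring is gone with it. S3-C4 rises to a double bond, C6-C8 rises to a double bond, and C7-C2 rises to a double bond. C8-C4 drops to a single bond, and C2-C6 drops to a single bond. The one thing changed is the group on C4: ethoxy, joined through its oxygen, in the ethoxy member; methoxycarbonyl, joined through its carbonyl carbon, in the methoxycarbonyl member. On the left, that group sits directly on C4, an atom whose bonds change, next to S3; C7 is further off, across S3. On the right, it sits on C4 again, now the thiocarbonyl carbon between S3 and C8.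

Structures are not part of the comparison: reactants and products are those optimised at B3LYP-D3(BJ)/def2-SVP for both levels; lower means more negative or less positive, and a lower member is named only where the two differ by more than 1.0 kcal/mol; either member's reaction energy is a difference between the reactant and the product, each at its lowest located minimum: right-hand side less left-hand side; only the level changes; the reaction energies stay electronic and in the gas phase.

Taken at B3LYP/def2-SVP, the reaction energy is -5.0 kcal/mol in the ethoxy member's case and 12.7 kcal/mol in the methoxycarbonyl member's; the difference comes to 17.7 kcal/mol, and the lower value belongs to the ethoxy member.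

At B3LYP-D3(BJ)/def2-SVP the reaction energy of the ethoxy member is -1.3 kcal/mol and that of the methoxycarbonyl member 16.7 kcal/mol; the two differ by 18.0 kcal/mol, with the ethoxy member the lower.

Subtracting the ethoxy member's reaction energy from the methoxycarbonyl member's gives the energy of a formal exchange: the methoxycarbonyl member's reaction forwards, the ethoxy member's backwards.

The ethoxy member's reaction energy shifts by +3.7 kcal/mol between B3LYP/def2-SVP and B3LYP-D3(BJ)/def2-SVP; the methoxycarbonyl member's shifts by +4.0 kcal/mol; that takes the difference from +17.7 kcal/mol to +18.0 kcal/mol: a change of 0.3 kcal/mol.

For this class the count runs over 263 pairs, which draw on 242 reactions: this change of level shifts a reaction energy by 3.0 kcal/mol and the difference within a pair by 0.3 kcal/mol, median sizes; in eight pairs out of ten the difference changes by at most 1.5 kcal/mol; a lower member can be named at B3LYP/def2-SVP in 220 pairs: at B3LYP-D3(BJ)/def2-SVP the same member is lower in 215, the other in none, and the call is too close in 5; that count includes this pair.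

For a pair of the class that was not counted, estimate the difference at B3LYP-D3(BJ)/def2-SVP by the one at B3LYP/def2-SVP; eight times out of ten the two lie within 1.5 kcal/mol; in 215 of the 220 ranked pairs the lower member stays the same; for a single reaction energy the median shift is 3.0 kcal/mol, two times the difference's 0.3 kcal/mol or more; the counts compare one setting with the other and give no verdict on either level.

For this pair the rule is off by 0.3 kcal/mol, a miss within the 1.5 kcal/mol that covers eight pairs in ten; the ranking is the same both times: the ethoxy member lies lower at B3LYP/def2-SVP and at B3LYP-D3(BJ)/def2-SVP.

How often such an estimate holds was counted on some computed cases of the class; for further cases it may hold less often.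

With the geometries unchanged, a better level, ωB97M-V/def2-TZVP, gives reaction energies of +5.5 kcal/mol for the ethoxy member and +23.9 kcal/mol for the methoxycarbonyl member. In electronic energy the step for the ethoxy member is therefore uphill, not downhill.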